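Student: For a step like this one, how far apart do the two calculated barriers lie, and what allowance does a next step of its class need?

Tutor: Begin with the groups on the drawing, `NC(=O)[CH2:4][C@@H:9]1O[CH2:6]1>>NC(=O)/[CH:4]=[CH:9]/O[CH3:6]`: a primary amide group sits on C4, and C4 is joined to C9 of an epoxide ring. The steps of one class all share one pattern of changing bonds between the same elements; in this step a carbon-hydrogen bond forms, a carbon-carbon bond breaks, a carbon-hydrogen bond breaks and a carbon-carbon single bond becomes a double bond; the members are steps that start from one molecule, taken from two public data sets and computed anew. The sorting looks at the changing bonds and at which of them share an atom, at nothing beyond in the molecule; the members hold up to 10 non-hydrogen atoms.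

One molecule turns into an isomer here. C4 is a methylene carbon, and H4 is one of its two hydrogens. The epoxide is a three-membered ring of C9, C6 and an oxygen; C9 carries one hydrogen and the amide-bearing chain, and C6 is a methylene end. H4 passes from C4 to C6: C4-H4 breaks and C6-H4 forms. C9-C6 breaks as well, which opens the epoxide between its two carbons. At the saddle point C4, H4, C6 and C9 form a ring of four atoms. In the product, an enol ether, C4-C9 rises to a double bond, with the amide group on C4 and a methoxy group on C9. C6, now bearing three hydrogens, is the methyl carbon of that methoxy group, and the amide and methoxy groups are drawn trans across the new double bond.

Both barriers are electronic energies in the gas phase, counted from the minimum at the reactant end of the path, on geometries from B3LYP-D3(BJ)/def2-SVP. At B3LYP-D3(BJ)/def2-SVP this step's barrier is 86.8 kcal/mol, at ωB97M-V/def2-TZVP 90.7 kcal/mol: a move by +3.9 kcal/mol. In its class, 309 steps computed alike, the same change comes to +2.7 kcal/mol in the median and to between +0.1 kcal/mol and +5.4 kcal/mol in eight of ten: this step lies inside that span. Take the barrier at B3LYP-D3(BJ)/def2-SVP of a next step computed alike and add the median of its class; the barrier at ωB97M-V/def2-TZVP should lie within 2.7 kcal/mol of that: in the class itself that held for eight of ten or more of the steps. With nothing added this step's barriers at B3LYP-D3(BJ)/def2-SVP and at ωB97M-V/def2-TZVP lie 3.9 kcal/mol apart; once the median is added the distance is 1.2 kcal/mol (the sum: 89.5 kcal/mol): within the allowance. This step is itself among the 309 steps counted.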